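The piperidine ring, the pyrrolidine, the phenyl and the benzyl group all stay as they are on both sides of this step. One drawing serves for both: `c1ccc(C[C@H:2](c2ccccc2)[C:6](=[O:3])[N:4]2[CH2:1]CC(N3CCCC3)C[CH2:5]2)cc1`. The moving part is C6-N4, from the carbonyl carbon to the ring nitrogen. On the acyl side I read C2, which carries the phenyl and the benzyl group. On the ring side I read C1 and C5, the methylenes on N4, with the pyrrolidine at the far end of the piperidine ring. No bond forms or breaks: this is a rotation around the bond from carbon to nitrogen of a tertiary amide. At the start C5 stands on the side of O3, and at the end C1 does. I want the forecast first, then the numbers. A neural network potential named OrbMol v2 yielded both geometries and energies.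

The forecaster saw the drawing, the kind of step and a note on the starting form, and no number. It reasoned that the nitrogen lone pair donated into the carbonyl, that C6-N4 therefore held partial double-bond character, and that turning the bond removed this donation at the usual cost for a disubstituted amide in the gas phase. It then reduced that cost for two reasons: the piperidine nitrogen pyramidalised easily at the saddle point and recovered some energy, and the branched C2 pressed against C1 at the start, a strain partly released once the ring turned out of plane. It judged the end almost level with the start, because C1 and C5 were equivalent in the isolated ring and the exchange left only a diastereomeric relationship with the distant stereocentre at C2. Remote contacts between the aryl groups and the ring still led it to place the end slightly above the start, which was defined as a minimum. At the saddle point it had C6-N4 losing its double-bond character and stretching toward a single bond between a carbonyl carbon and a pyramidal amine nitrogen.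

Barriers count from the starting minimum, as gas-phase electronic energy, unless said otherwise. I find a 21.0 kcal/mol barrier in electronic energy. The barrier belongs to one starting conformer. Beside it I set a barrier of 20.3 kcal/mol in free energy (298 K, one atmosphere, Grimme's treatment of low modes). For the barrier in electronic energy the forecast stood at 14.5 kcal/mol, 6.5 kcal/mol too low. Only one of the two paths over the top was computed. The ledger also holds a return barrier of 18.6 kcal/mol in electronic energy. The end lies 2.4 kcal/mol above the start in electronic energy. In free energy at 298 K, the end minus the start is 1.7 kcal/mol. On the end minus the start in electronic energy the forecaster said 0.3 kcal/mol, which is 2.1 kcal/mol too low. OrbMol v2 approximates ωB97M-V in def2-TZVPD.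

Now I follow the geometry. The other bonds at C6 come first. C6-O3 runs from 1.22 Å through 1.21 Å at the saddle to 1.22 Å. C6-C2 runs from 1.53 Å through 1.52 Å in the transition structure to 1.53 Å. Then I take the torsions. The torsion O3-C6-N4-C1 passes from about 175° through 62° in the transition structure to about 0°. The torsion O3-C6-N4-C5 reads -66° in the transition structure, against about 10° at the start and about 175° at the end. At the saddle point C5 and C1 straddle the carbonyl plane and lean toward O3. Next I look at the ring nitrogen. The angle sum at N4 is 359° at the start, about 340° in the transition state and 360° at the end. The moving bond comes last. At the transition state C6-N4 reads 1.43 Å; it is 1.36 Å at the start and 1.36 Å at the end. The forecast of 1.45 Å for the axis at the transition state turned out 0.02 Å too long.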